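Start with what sits on the reacting atoms in the step as drawn: `CC(=O)/[CH:6]=[N+:8](/C)[O-:4].C[C:1](C=O)=[CH2:9]>>CC(=O)[C@H:6]1[N:8](C)[O:4][C@:1](C)(C=O)[CH2:9]1`. In the left-hand molecule, C6 carries an acetyl group and one hydrogen, and a double bond joins it to N8. N8 carries a methyl group and the oxygen O4, and you can read a positive formal charge on N8 and a negative one on O4. In the right-hand molecule, C1 carries a methyl group and a formyl group, and its double bond runs to C9, a methylene end.

What has to change? C6 must bond to C9 and O4 must bond to C1, so two bonds form and a five-membered ring closes. C6-N8 drops to a single bond, and so does C9-C1. As drawn, from left to right, this step is a 1,3-dipolar cycloaddition of a nitrone to an alkene.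

Where does the calculation locate this step? The saddle point and the minima on both sides were optimised at B3LYP-D3(BJ)/def2-SVP, and every other level you will meet is a single point on those geometries. At the saddle point the reacting atoms form a ring of five atoms, and the arrangement is endo, with formyl as the reference group.

Two questions are open now. How high is the barrier, and how far does the number differ from level to level? The setting, unless another is named: electronic energy, B3LYP-D3(BJ)/def2-SVP, the gas phase, with a barrier measured from the separated molecules. The calculation gives a 4.5 kcal/mol barrier above the separated molecules, in electronic energy at B3LYP-D3(BJ)/def2-SVP in the gas phase. For the step as a whole you have a reaction energy of -25.4 kcal/mol between the separate, relaxed molecules of the two sides, in electronic energy at B3LYP-D3(BJ)/def2-SVP in the gas phase.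

Now keep the functional and change the basis set. With the first alternative you get a 4.8 kcal/mol barrier above the separated molecules, in electronic energy at B3LYP-D3(BJ)/6-31G(d)//B3LYP-D3(BJ)/def2-SVP in the gas phase. Beside it stands a reaction energy of -26.4 kcal/mol between the separate, relaxed molecules of the two sides, in electronic energy at B3LYP-D3(BJ)/6-31G(d)//B3LYP-D3(BJ)/def2-SVP in the gas phase. From B3LYP-D3(BJ)/def2-SVP to B3LYP-D3(BJ)/6-31G(d)//B3LYP-D3(BJ)/def2-SVP the barrier, counted from the separated molecules, moves by 0.3 kcal/mol: the two values count as about the same; both barriers are in electronic energy in the gas phase.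

And the next basis set? Here you find a 10.6 kcal/mol barrier above the separated molecules, in electronic energy at B3LYP-D3(BJ)/def2-TZVP//B3LYP-D3(BJ)/def2-SVP in the gas phase. The step as a whole comes to a reaction energy of -18.1 kcal/mol between the separate, relaxed molecules of the two sides, in electronic energy at B3LYP-D3(BJ)/def2-TZVP//B3LYP-D3(BJ)/def2-SVP in the gas phase. From B3LYP-D3(BJ)/def2-SVP to B3LYP-D3(BJ)/def2-TZVP//B3LYP-D3(BJ)/def2-SVP the barrier, counted from the separated molecules, rises by 6.1 kcal/mol; both barriers are in electronic energy in the gas phase.

Next take M06-2X/6-31G(d). What does it give for these two molecules? You get a 6.3 kcal/mol barrier above the separated molecules, in electronic energy at M06-2X/6-31G(d)//B3LYP-D3(BJ)/def2-SVP in the gas phase. The step as a whole stands at a reaction energy of -36.9 kcal/mol between the separate, relaxed molecules of the two sides, in electronic energy at M06-2X/6-31G(d)//B3LYP-D3(BJ)/def2-SVP in the gas phase. From B3LYP-D3(BJ)/def2-SVP to M06-2X/6-31G(d)//B3LYP-D3(BJ)/def2-SVP the barrier, counted from the separated molecules, rises by 1.8 kcal/mol; both barriers are in electronic energy in the gas phase.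

One level remains, PBE0-D3(BJ)/def2-SVP. Its single point brings a 2.9 kcal/mol barrier above the separated molecules, in electronic energy at PBE0-D3(BJ)/def2-SVP//B3LYP-D3(BJ)/def2-SVP in the gas phase. For the step as a whole you have a reaction energy of -32.9 kcal/mol between the separate, relaxed molecules of the two sides, in electronic energy at PBE0-D3(BJ)/def2-SVP//B3LYP-D3(BJ)/def2-SVP in the gas phase. From B3LYP-D3(BJ)/def2-SVP to PBE0-D3(BJ)/def2-SVP//B3LYP-D3(BJ)/def2-SVP the barrier, counted from the separated molecules, falls by 1.6 kcal/mol; both barriers are in electronic energy in the gas phase. Outside that comparison, for steps of this kind the more reliable ωB97M-V/def2-TZVP puts the reaction energy about 12 kcal/mol lower than B3LYP-D3(BJ)/def2-TZVP does, which would make it about -30 kcal/mol for this step. ωB97M-V/def2-TZVP also gives this step a barrier of 10.1 kcal/mol.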